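Look at the reactant first, `N#C[CH:3](C#N)[NH:9][CH3:4]`, and ask what sits around the reacting atoms. C3 carries two cyano groups, the hydrogen H3 and the nitrogen N9. N9 bears a hydrogen of its own and the methyl carbon C4, and H4 is a hydrogen on that methyl group. On the product side you find `N#C[C:3](=C=[N-])[NH:9][CH2+:4]` and `[H][H]`. What has to happen? C4-H4 breaks, C3-H3 breaks, and H4-H3 forms. The drawn product carries a formal positive charge on C4 and a formal negative charge on a cyano nitrogen. The reacting atoms H3, C3, N9, C4 and H4 make up a ring of five atoms at the transition state.

What would you expect from the structures alone? A forecaster who saw only these drawings expected the two cyano groups to make H3 protic. The forecaster reasoned that H4 could leave as a hydride with the lone pair on N9 pushing in toward C4. The forecaster argued that two strong bonds from carbon to hydrogen would have to give way while the two hydrogens are poorly aligned, and it reasoned that the polarity of the two ends would ease this cost only somewhat. So a very large barrier was expected. On timing, the forecaster thought that C4-H4 should loosen ahead of C3-H3, and it reasoned that H3 would be released only once H4 had come close. From this it expected a path in two recognizable stages. The forecaster judged that the product would lie high above the reactant, so the transition state should sit toward the product side.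

Now walk the path. Two conventions come before any number. For the energies, energies are given in electronic energy at B3LYP-D3(BJ)/def2-SVP in the gas phase, unless something else is named, and a barrier is counted from the minimum at the reactant end of the path. For the bonds, by bond order is meant the Wiberg bond order in the IAO basis, by charge the IAO charge.

Where do the three bonds stand on the way up? Watch the distance between the two hydrogens and the two bonds to carbon: 27% into the stretch of the path in which the bonds change, the electronic energy at B3LYP-D3(BJ)/def2-SVP in the gas phase stands at 49.6 kcal/mol above the minimum at the reactant end of the path; H4-H3 is 1.13 Å long (bond order 0.30), C4-H4 is 1.41 Å long (0.64), C3-H3 is 1.53 Å long (0.51).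

How high is the top? For the path itself the calculation gives a barrier of 54.1 kcal/mol in electronic energy above the minimum at the reactant end of the path at B3LYP-D3(BJ)/def2-SVP in the gas phase. On the same geometries the calculation gives a barrier of 64.0 kcal/mol in electronic energy above the minimum at the reactant end of the path at ωB97M-V/def2-TZVP//B3LYP-D3(BJ)/def2-SVP in the gas phase. On the height, the blind forecast of 95.0 kcal/mol for the barrier in electronic energy above the minimum at the reactant end of the path at B3LYP-D3(BJ)/def2-SVP in the gas phase came out 40.9 kcal/mol too high.

Where on the path does that top lie? According to the calculation, the transition state lies at 41% of the stretch of the path in which the bonds change. On the position, the blind forecast that the transition state would be late does not hold: judged by how far the bond changes have come, the transition state is central.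

What about the sequence of the two bonds to carbon? Here the forecast that C4-H4 would change before C3-H3 along the path has the numbers leaning against it: they put C3-H3 ahead, though not by enough on every measure for a firm call. And the shape of the path as a whole? On that, the forecast that the path would run in two stages does not hold: along the path the bonds change in one stage.

Now go past the top and look again at the same three distances, asking what kind of object H4 and H3 make up there. In the calculation, 76% into the stretch of the path in which the bonds change, the electronic energy at B3LYP-D3(BJ)/def2-SVP in the gas phase stands at 45.7 kcal/mol above the minimum at the reactant end of the path; H4-H3 is 0.79 Å long (bond order 0.87), C4-H4 is 1.95 Å long (0.11), C3-H3 is 2.05 Å long (0.08).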